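`C[Si](C)(C)C[C:1](=O)[O:9]/[CH:4]=[CH:3]\[CH:2]=[N:8]\C`

Study note, one reaction. A trimethylsilylmethyl group sits on the acyl carbon C1 and a methyl group sits on the imine nitrogen N8, at the two ends of this reaction: `C[Si](C)(C)C[C:1](=O)[O:9]/[CH:4]=[CH:3]\[CH:2]=[N:8]\C>>C[Si](C)(C)C[C:1](=O)[N:8](C)/[CH:2]=[CH:3]\[CH:4]=[O:9]`. The step drawn here, read from left to right, is a 1,5-shift of an acyl group from oxygen to nitrogen.

Reactant first. It is one open-chain molecule with no ring anywhere. C1 carries three things: the carbonyl oxygen, the methylene carbon bearing the trimethylsilyl group, and O9. The left end is an ester of trimethylsilylacetic acid, with O9 as its single-bonded oxygen. O9 is attached to the vinyl carbon C4: an enol ester. C4 is double-bonded to C3, C3 is single-bonded to C2, and C2 is double-bonded to N8. Each of C2, C3 and C4 carries one hydrogen and nothing else beyond the chain. The double bond between C3 and C4 is drawn cis, with O9 and C2 on the same side. N8 carries the methyl group and has no hydrogen. The path from O9 along C4, C3 and C2 to N8 counts five atoms, and C1 is attached at one end of it in the reactant and at the other end in the product.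

Now the bonds. At C1, N8-C1 forms and O9-C1 breaks. Along the chain, C4-O9 rises to a double bond, C3-C4 drops to a single bond, C2-C3 rises to a double bond and N8-C2 drops to a single bond. No bond to the trimethylsilyl group, the methylene carbon, the carbonyl oxygen or the methyl group changes.

New in the product: N8 is an amide nitrogen bearing C1, C2 and its methyl group, C4 is an aldehyde carbon with O9 as its carbonyl oxygen, and the double bond between C2 and C3 is drawn cis.

Both barriers count from the reactant at its lowest located minimum, at B3LYP-D3(BJ)/def2-SVP, with geometries and harmonic frequencies of that level, as an ideal gas at 298.15 K and 1 atm; in this class one molecule passes through the saddle point. A Gibbs free energy of activation adds to the electronic barrier the changes in zero-point energy, thermal enthalpy and, times minus the temperature, entropy. 13.7 kcal/mol in electronic energy, 15.9 kcal/mol in free energy: a correction of +2.2 kcal/mol. One molecule keeps its translation and nearly all its rotation: the entropy term alone comes to +3.2 kcal/mol. In the 96 reactions counted for this class the median correction is +2.0 kcal/mol, four in five from +1.2 kcal/mol to +2.5 kcal/mol; here it lies inside that range. Adding 2.0 kcal/mol to the electronic barrier of each of these reactions gave the one in free energy to within 0.8 kcal/mol in at least four cases in five: the margin to keep. This reaction's own sum, 15.7 kcal/mol, misses the computed 15.9 kcal/mol by 0.2 kcal/mol: inside the margin.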